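`FC(F)(F)O[C:7](=[CH2:6])[CH2:8][CH2:1][C:2](OC(F)(F)F)=[CH2:4]`

I start with the groups. C7 carries a trifluoromethoxy group and a double bond to the methylene carbon C6. C2 carries the same group and a double bond to the methylene carbon C4. C8 and C1 are methylene carbons too, bonded to each other, with C8 on C7 and C1 on C2. I write the step down: `FC(F)(F)O[C:7](=[CH2:6])[CH2:8][CH2:1][C:2](OC(F)(F)F)=[CH2:4]>>FC(F)(F)O[C:7]([CH2:6][CH2:4][C:2](OC(F)(F)F)=[CH2:1])=[CH2:8]`.

The step drawn here, read from left to right, is a Cope rearrangement. The molecules on the two sides of this step are the same, though atoms have changed places: the step is degenerate.

Now I name the changes. C6-C4 forms. C8-C1 breaks. C7-C8 rises to a double bond, and so does C1-C2. C6-C7 drops to a single bond, and so does C2-C4. I count the atoms in play: C6, C7, C8, C1, C2, C4. These six reacting atoms form a ring at the transition state, and the calculation has it as a boat.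

What would one expect from these structures? The forecaster reasoned that a boat would cost extra energy. The forecaster argued that a step with the same compound on both sides should have a central transition state. The forecaster reasoned that oxygen on C7 and C2 would support a transition state in which the two bond changes run together. A single stage should then be seen, with no intermediate.

Now I walk the path. I fix the terms. Energies are given in electronic energy at B3LYP-D3(BJ)/def2-SVP in the gas phase and a barrier is counted from the minimum at the reactant end of the path, unless something else is named. The bond orders are of Wiberg's kind, in the IAO basis.

The two bonds to watch are C6-C4 and C8-C1. 3% of the way along the stretch of the path in which the bonds change, the electronic energy at B3LYP-D3(BJ)/def2-SVP in the gas phase lies 18.1 kcal/mol above the minimum at the reactant end of the path; C6-C4 measures 2.58 Å (bond order 0.05), C8-C1 measures 1.64 Å (0.91).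

How high is the top? The calculation gives a 44.9 kcal/mol barrier at ωB97M-V/def2-TZVP//B3LYP-D3(BJ)/def2-SVP in the gas phase, in electronic energy, above the minimum at the reactant end of the path. Beside it stands a 38.7 kcal/mol barrier at B3LYP-D3(BJ)/def2-SVP in the gas phase, in electronic energy, above the minimum at the reactant end of the path. The blind forecast of 36.0 kcal/mol for the barrier in electronic energy above the minimum at the reactant end of the path at B3LYP-D3(BJ)/def2-SVP in the gas phase lies 2.7 kcal/mol under the calculated value.

Where does the transition state lie? The transition state comes at 50% of the stretch of the path in which the bonds change. The blind forecast that the transition state would be central holds: the two forming and breaking bonds have made 50% of their change in bond order at the transition state, on average: by that measure (under 40% early, over 60% late) it is central; where it lies on the way, in per cent of the stretch, is another measure.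

How far along the stretch does each bond reach its midpoint? C6-C4 has made half of its change by 53% of the stretch of the path in which the bonds change, and C8-C1 has made half of its change by 47% of that stretch. Turning to their sequence, the blind forecast that the two bonds would change together along the path has the numbers leaning slightly against it: they put C8-C1 ahead, though not by enough on every measure for a firm call. The forecast that the path would run in one stage holds: along the path the bonds change in one stage.

I look at C6-C4 and C8-C1 once more, on the far side of the top. 97% of the way along the stretch of the path in which the bonds change, the electronic energy at B3LYP-D3(BJ)/def2-SVP in the gas phase lies 18.1 kcal/mol above the minimum at the reactant end of the path; C6-C4 measures 1.64 Å (bond order 0.91), C8-C1 measures 2.58 Å (0.05).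

At 97% of that stretch the path is not yet at its end: the energy there lies 18.1 kcal/mol above the minimum at the product end of the path. I end with a reaction energy of 0.0 kcal/mol at B3LYP-D3(BJ)/def2-SVP in the gas phase, in electronic energy, between the minima at the two ends of the path.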